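`CCOC(=O)C[C:8](C)([CH3:6])[N+:5](=[O:9])[O-:7]`

Could you walk me through this nitro ester's step and tell me what barrier to allow for?

Start at C8, the carbon that bears the nitro group through C8-N5. C8 also carries two methyl groups and a methylene that leads to the ethyl ester group. One of those methyl groups is C6, and H6 is one of its three hydrogens. In the nitro group, N5 has a formal positive charge, a double bond to O9 and a single bond to O7, and O7 has the formal negative charge. The reaction as drawn is `CCOC(=O)C[C:8](C)([CH3:6])[N+:5](=[O:9])[O-:7]>>CCOC(=O)C[C:8](C)=[CH2:6].[N:5](=[O:9])[OH:7]`. As drawn, from left to right, this step is a five-centre loss of nitrous acid from a nitroalkane. Two bonds break, H6-C6 and C8-N5, and one forms, H6-O7. C6-C8 rises to a double bond. In the alkene product `[CH2:6]=[C:8](C)CC(=O)OCC`, C6 is a methylene end. The other product is the neutral `[O:9]=[N:5][OH:7]`, in which O7 now bears the former H6. Both barriers are electronic energies in the gas phase, counted from the reactant at its lowest located minimum, on geometries from B3LYP-D3(BJ)/def2-SVP. The barrier of this step: 44.0 kcal/mol at B3LYP-D3(BJ)/def2-SVP; 46.5 kcal/mol at ωB97M-V/def2-TZVP; the move, +2.5 kcal/mol. In its class 94 steps are computed alike, median move +3.1 kcal/mol; eight of ten are found in the span from +2.5 kcal/mol to +4.5 kcal/mol: this step lies at the lower edge of that span. Take the barrier at B3LYP-D3(BJ)/def2-SVP of a next step computed alike and add the median of its class; the barrier at ωB97M-V/def2-TZVP should lie within 1.4 kcal/mol of that: in the class itself that held for eight of ten or more of the steps. Left as they are, this step's two barriers are 2.5 kcal/mol apart; the median puts the sum at 47.1 kcal/mol, a distance of 0.6 kcal/mol: within the allowance. This step is not among the 94 steps counted.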